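`C[C:2]1=[CH:9][C@@H:8](c2ccncc2)[O:6]1>>C[C:2](/[CH:9]=[CH:8]/c1ccncc1)=[O:6]`

`COC[C@@H:8]1[CH:9]=[C:2](C)[O:6]1>>COC/[CH:8]=[CH:9]/[C:2](C)=[O:6]`

The two reactions drawn here belong to one class: read from left to right, each is a four-electron ring opening of a 2H-oxete.

In the 4-pyridyl member and the methoxymethyl member alike, the reactant holds a four-membered ring of three carbons and one oxygen, with one double bond in the ring. Around that ring, O6 links C2 and C8; C2 carries a methyl group and is double-bonded to C9; and C9 is joined to C8, a stereocentre bearing one hydrogen. In both reactions O6-C8 breaks, and no new bond forms. O6-C2 rises to a double bond, C9-C8 rises to a double bond, and C2-C9 drops to a single bond. The one group that is changed is the substituent on C8. In the 4-pyridyl member it is a pyridine ring, attached through the carbon opposite its nitrogen; in the methoxymethyl member it is a methylene carrying a methoxy group. In each member this group stands directly on C8, an atom at one end of the bond that breaks. Each product is a conjugated enone: a methyl ketone with C2 as its carbonyl carbon and O6 as its oxygen, and a trans double bond between C9 and C8, with the changed group still on C8.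

A barrier means, for both members, the height above the reactant at its lowest located minimum; no lower barrier is named where the two lie within 1.0 kcal/mol; the energies at both levels rest on the geometries optimised at B3LYP-D3(BJ)/def2-SVP; the barriers are told in electronic energy, in the gas phase.

The barriers at B3LYP-D3(BJ)/def2-SVP are 19.9 kcal/mol for the 4-pyridyl member and 22.3 kcal/mol for the methoxymethyl member; the 4-pyridyl member's is the lower by 2.4 kcal/mol.

At B3LYP-D3(BJ)/def2-TZVP the barrier is 17.6 kcal/mol for the 4-pyridyl member and 19.9 kcal/mol for the methoxymethyl member; the gap is 2.3 kcal/mol, and the lower barrier is the 4-pyridyl member's.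

The change from B3LYP-D3(BJ)/def2-SVP to B3LYP-D3(BJ)/def2-TZVP moves the 4-pyridyl member's barrier by -2.3 kcal/mol and the methoxymethyl member's by -2.4 kcal/mol; the gap, the methoxymethyl member's barrier less the 4-pyridyl member's, goes from +2.4 kcal/mol to +2.3 kcal/mol: a move of 0.1 kcal/mol.

Among 368 counted pairs that 264 reactions of the class form, by size, the median move is 1.8 kcal/mol for a barrier and 0.3 kcal/mol for a gap, and eight gaps of ten move by 0.6 kcal/mol or less; among the 296 pairs with a called gap at B3LYP-D3(BJ)/def2-SVP the order is the same at B3LYP-D3(BJ)/def2-TZVP for 291, the other way round for none and too close to call for 5; this pair is among those counted.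

Where a further pair of the class comes in, the estimate of the gap at B3LYP-D3(BJ)/def2-TZVP is the gap at B3LYP-D3(BJ)/def2-SVP, to within 0.6 kcal/mol in eight cases of ten; a barrier by itself moves by 1.8 kcal/mol in the median, at least twice as far as a gap (0.3 kcal/mol); these numbers are on the change of level alone, not on how true either level is.

This pair's gap moves by 0.1 kcal/mol, within the 0.6 kcal/mol that eight of ten keep; and the order stands: the lower barrier is the 4-pyridyl member's at B3LYP-D3(BJ)/def2-SVP and at B3LYP-D3(BJ)/def2-TZVP.

How often such an estimate holds was counted on some computed cases of the class; for further cases it may hold less often.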